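Start with what you can see in the drawing. The alkene is `C1CC([C:7]2=[CH:9]CCCC2)C1`, a six-membered ring whose double bond runs between C7 and C9. C7 carries the cyclobutyl group, and C9 carries a hydrogen. The partner is `[N-:8]=[N+:5]=[O:4]`, a chain of three atoms with O4 at one end, N5 in the middle and N8 at the other end. N5 bears the formal positive charge and N8 the formal negative one.

What can these two molecules do? Each end of the chain can bond to one alkene carbon, and there are two ways to pair them. On the cyclobutyl-bearing carbon at oxygen path, O4-C7 forms and N8-C9 forms: `[N-:8]=[N+:5]=[O:4].C1CC([C:7]2=[CH:9]CCCC2)C1>>C1CC([C@@:7]23CCCC[C@@H:9]2[N:8]=[N:5][O:4]3)C1`. On the cyclobutyl-bearing carbon at nitrogen path, O4-C9 forms and N8-C7 forms: `[N-:8]=[N+:5]=[O:4].C1CC([C:7]2=[CH:9]CCCC2)C1>>C1CC([C@:7]23CCCC[C@H:9]2[O:4][N:5]=[N:8]3)C1`. Each pairing closes a five-membered ring of O4, N5, N8, C7 and C9. In each, C7-C9 drops to a single bond and O4-N5 drops to a single bond.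

Which pairing would you bet on from the structures alone? The forecaster reasoned that the alkene would donate into the empty orbital of the dipole. It reasoned that C7 would be the carbon best able to bear positive charge. The forecaster thought that N8 would be the better acceptor end and would bond to C9. The forecaster argued that O4 would be the compact end and would close onto C7 beside the cyclobutyl group. The forecaster expected that the path with O4 at C7 and N8 at C9 would have the lower barrier.

The setting, unless another is named: electronic energy, ωB97M-V/def2-TZVP//B3LYP-D3(BJ)/def2-SVP, the gas phase, with a barrier measured from the separated molecules. On the two barriers, the blind forecast that the cyclobutyl-bearing carbon at oxygen path would have the lower barrier does not hold: the barrier in electronic energy above the separated molecules at ωB97M-V/def2-TZVP//B3LYP-D3(BJ)/def2-SVP in the gas phase on the cyclobutyl-bearing carbon at nitrogen path, 29.5 kcal/mol, and that on the cyclobutyl-bearing carbon at oxygen path, 28.5 kcal/mol, are about the same.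

Now walk to the saddle points, where the reacting atoms form a ring of five atoms on both paths. Where do the new bonds stand? The optimised structure has 2.12 Å for O4-C7 and 2.01 Å for N8-C9 at the transition state of the cyclobutyl-bearing carbon at oxygen path. For the rival pairing the calculation has 2.11 Å for O4-C9 and 2.01 Å for N8-C7 at the transition state of the cyclobutyl-bearing carbon at nitrogen path.

Distances are one measure, so how far has each bond come? Here bond orders are Wiberg bond orders in the IAO basis, at B3LYP-D3(BJ)/def2-SVP. O4-C7 has made 33% of its change in bond order at the transition state of the cyclobutyl-bearing carbon at oxygen path, and N8-C9 has made 46% of its change in bond order. Turn to the other pairing: O4-C9 has made 36% of its change in bond order at the transition state of the cyclobutyl-bearing carbon at nitrogen path, and N8-C7 has made 46% of its change in bond order. And where does each saddle point stand along its path? The transition state of the cyclobutyl-bearing carbon at oxygen path is early, and the transition state of the cyclobutyl-bearing carbon at nitrogen path is central.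

Place the two barriers beside each other and you read that the barrier in electronic energy above the separated molecules at ωB97M-V/def2-TZVP//B3LYP-D3(BJ)/def2-SVP in the gas phase of the cyclobutyl-bearing carbon at oxygen path and that of the cyclobutyl-bearing carbon at nitrogen path lie 1.0 kcal/mol apart, which counts as about the same. The cyclobutyl-bearing carbon at oxygen path and the cyclobutyl-bearing carbon at nitrogen path lie too close to name a winner.

What about the products at the end of each path? The reaction energy in electronic energy between the separate, relaxed molecules of the two sides at ωB97M-V/def2-TZVP//B3LYP-D3(BJ)/def2-SVP in the gas phase on the cyclobutyl-bearing carbon at nitrogen path, -14.1 kcal/mol, and that on the cyclobutyl-bearing carbon at oxygen path, -14.9 kcal/mol, are about the same.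

Finally, you can repeat the barrier comparison with the energies from the geometry optimisation: the barrier in electronic energy above the separated molecules at B3LYP-D3(BJ)/def2-SVP in the gas phase on the cyclobutyl-bearing carbon at nitrogen path, 23.7 kcal/mol, and that on the cyclobutyl-bearing carbon at oxygen path, 22.8 kcal/mol, are about the same.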